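I start at the reactant end of the path, where every bond is still as drawn on the left. There are two separate molecules. I write the reaction down: `CC[N+:4](=[CH2:2])[O-:5].Fc1cc(F)cc([C:8]#[CH:3])c1>>CC[N:4]1[CH2:2][CH:3]=[C:8](c2cc(F)cc(F)c2)[O:5]1`.

One partner is `[CH2:2]=[N+:4]([O-:5])CC`. I read it atom by atom. N4 carries an ethyl group. N4 is bonded to C2 by a double bond and to O5 by a single bond. C2 is a methylene end. N4 has a positive formal charge and O5 has a negative one. So C2, N4 and O5 make a chain of three atoms, with a charge on two of them.

The other partner is `[CH:3]#[C:8]c1cc(F)cc(F)c1`. C3 and C8 are joined by a triple bond. C3 is the terminal carbon and holds one hydrogen. C8 holds a benzene ring with two fluorine atoms, both meta to C8.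

Now the right side: `CC[N:4]1[CH2:2][CH:3]=[C:8](c2cc(F)cc(F)c2)[O:5]1`. It holds a ring of five atoms. I walk round it: N4, C2, C3, C8, O5, then back to N4. So C2 must bond to C3, and O5 must bond to C8. C2-C3 forms. O5-C8 forms. That makes two new bonds. C2-N4 drops to a single bond. C3-C8 is drawn triple on the left and double on the right. The ethyl group stays on N4. The benzene ring stays on C8, which now has O5 as a neighbour.

The step drawn here, read from left to right, is a 1,3-dipolar cycloaddition of a nitrone to an alkyne.

I commit to no answer yet. I only fix my terms. Energies are given in electronic energy at B3LYP-D3(BJ)/def2-SVP in the gas phase and a barrier is counted from the complex of the two partners, unless something else is named. By bond order is meant the Wiberg bond order in the IAO basis, by charge the IAO charge.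

Where on the path does the transition state lie? The transition state is reached at 37% of the stretch of the path in which the bonds change. I turn to C2-C3 and O5-C8: at 37% of the stretch of the path in which the bonds change, the electronic energy at B3LYP-D3(BJ)/def2-SVP in the gas phase is 13.7 kcal/mol above the complex of the two partners, with C2-C3 at 2.10 Å (bond order 0.39), O5-C8 at 2.26 Å (0.24).

How high is the climb? The calculation gives a barrier of 13.7 kcal/mol above the complex of the two partners, in electronic energy at B3LYP-D3(BJ)/def2-SVP in the gas phase. Beside it stands a barrier of 17.1 kcal/mol above the complex of the two partners, in electronic energy at ωB97M-V/def2-TZVP//B3LYP-D3(BJ)/def2-SVP in the gas phase.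

Which of the two new bonds has come further at the transition state? At the transition state, C2-C3 is further along than O5-C8.

Do C2-C3 and O5-C8 change together, or one after the other? Along the path O5-C8 lags behind C2-C3. C2-C3 is half changed at 43% of the stretch of the path in which the bonds change, and O5-C8 is half changed at 64% of that stretch. Along the path the bonds change in one stage.

I return to C2-C3 and O5-C8: at 96% of the stretch of the path in which the bonds change, the electronic energy at B3LYP-D3(BJ)/def2-SVP in the gas phase is 28.5 kcal/mol below the complex of the two partners, with C2-C3 at 1.54 Å (bond order 0.99), O5-C8 at 1.49 Å (0.93). At 96% of that stretch the path is not yet at its end: the energy there lies 15.2 kcal/mol above the minimum at the product end of the path. The step has a reaction energy of -43.7 kcal/mol between the minima at the two ends of the path, in electronic energy at B3LYP-D3(BJ)/def2-SVP in the gas phase.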